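`CO[C:3]1=[C:9](c2ccccn2)[CH2:5][N:8]=[N:6][CH2:1]1>>CO[C:3]([C:9](c1ccccn1)=[CH2:5])=[CH2:1].[N:8]#[N:6]`

`CO[C:3]1=[C:9]([Si](C)(C)C)[CH2:5][N:8]=[N:6][CH2:1]1>>CO[C:3]([C:9]([Si](C)(C)C)=[CH2:5])=[CH2:1].[N:8]#[N:6]`

The two reactions drawn here belong to one class: read from left to right, each is a retro-Diels-Alder loss of dinitrogen from a 3,6-dihydropyridazine to a diene.

In the 2-pyridyl member and the trimethylsilyl member alike, the ring skeleton, the methoxy group and the bond changes stay the same. Each starting molecule is a six-membered ring of four carbons and two neighbouring nitrogens, with one carbon-carbon double bond and one nitrogen-nitrogen double bond. Going round the ring, the atoms run C1, C3, C9, C5, N8, N6. C1 and C5 are the two methylene carbons, each bonded to one nitrogen. C3 carries the methoxy group through its oxygen. Two bonds break, C5-N8 and C1-N6, and no new bond joins atoms that started apart. In the drawn products, C5-C9 rises to a double bond, C3-C1 rises to a double bond, C9-C3 drops to a single bond and N6-N8 becomes a triple bond. The one group that changes sits on C9: a pyridine ring, attached through the carbon beside its nitrogen, in the 2-pyridyl member, and a silicon with three methyl groups in the trimethylsilyl member. C9 is in neither broken bond; it is bonded directly to C5, which gives up its bond to N8. The products are dinitrogen and an open-chain diene, its chain running C1, C3, C9, C5, with the methoxy group on C3 and the changed group on C9.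

At 1.0 kcal/mol or less a gap counts as too close to call; the geometries come from B3LYP-D3(BJ)/def2-SVP for both levels; the zero of both barriers is the reactant at its lowest located minimum; all barriers here are electronic energies in the gas phase.

For the 2-pyridyl member the barrier at B3LYP-D3(BJ)/def2-SVP is 10.5 kcal/mol, for the trimethylsilyl member it is 9.2 kcal/mol: the two lie 1.3 kcal/mol apart, and the trimethylsilyl member has the lower barrier.

At ωB97M-V/def2-TZVP the barrier is 13.7 kcal/mol for the 2-pyridyl member and 12.6 kcal/mol for the trimethylsilyl member: the trimethylsilyl member has the lower barrier, by 1.1 kcal/mol.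

Set against B3LYP-D3(BJ)/def2-SVP, ωB97M-V/def2-TZVP moves the 2-pyridyl member's barrier by +3.2 kcal/mol and the trimethylsilyl member's by +3.4 kcal/mol; the gap, the trimethylsilyl member's barrier less the 2-pyridyl member's, goes from -1.3 kcal/mol to -1.1 kcal/mol: a move of 0.2 kcal/mol.

Across 315 counted pairs of 253 reactions in this class, by size, the median move is 3.4 kcal/mol for a barrier and 0.4 kcal/mol for a gap, and eight gaps of ten move by 0.8 kcal/mol or less; the order that is called at B3LYP-D3(BJ)/def2-SVP, in 144 pairs, stands at ωB97M-V/def2-TZVP in 120, is turned round in none and is too close to call in 24; the count takes in this pair too.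

Should a further pair of this class come up, take the gap at B3LYP-D3(BJ)/def2-SVP as the estimate of the gap at ωB97M-V/def2-TZVP, usually to within 0.8 kcal/mol; against a gap's 0.4 kcal/mol, a barrier's own median move is 3.4 kcal/mol: twice as much or more; these numbers are on the change of level alone, not on how true either level is.

For this pair the gap's move is 0.2 kcal/mol: within the 0.8 kcal/mol that covers eight cases of ten; the trimethylsilyl member has the lower barrier at B3LYP-D3(BJ)/def2-SVP and at ωB97M-V/def2-TZVP alike: the order holds.

How often such an estimate holds was counted on some computed cases of the class; for further cases it may hold less often.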